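Which groups sit on the reacting atoms, and which stand next to them? The step as drawn is `CCOC(=O)[C:3](=[O:1])[CH2:8][SiH:7](C)C>>CCOC(=O)[C:3]([O:1][SiH:7](C)C)=[CH2:8]`.

The step drawn here, read from left to right, is a 1,3-shift of a silyl group from carbon to oxygen.

What is the molecule on the left? It is an ethyl ester whose carbonyl carbon is bonded to the ketone carbon C3. C3 carries a double bond to O1 and a single bond to the methylene carbon C8. C8 bears two hydrogens and the silicon atom Si7, and Si7 bears one hydrogen and two methyl groups.

What is the molecule on the right? It is a silyl enol ether with the ethyl ester group on C3 and with C8 as a terminal methylene group. O1 bridges C3 and Si7.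

Which bonds are new, and which are gone? Si7-O1 is new on the product side, and Si7-C8 is gone. C8-C3 rises to a double bond, and C3-O1 drops to a single bond. O1 has C3 as its sole partner on the left and has two partners on the right.

Electronic energies in the gas phase are used throughout; both levels are run on one set of geometries, from B3LYP-D3(BJ)/def2-SVP; each reaction energy is taken between the reactant and the product, each at its lowest located minimum.

The reaction energy of this step is -16.4 kcal/mol at M06-2X/def2-TZVP, -13.7 kcal/mol at ωB97M-V/def2-TZVP, a shift of +2.7 kcal/mol.

In this class, with 203 steps counted, shifts run from +2.5 kcal/mol to +3.4 kcal/mol in eight cases of ten, with a median of +2.9 kcal/mol; this step is among those counted and lies inside that span.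

On a further step of the class, add 2.9 kcal/mol to its reaction energy at M06-2X/def2-TZVP to estimate the one at ωB97M-V/def2-TZVP, usually to within 0.5 kcal/mol, as far as that span reaches from the median; that margin is on the change of level alone.

Worked on this step, -16.4 kcal/mol plus 2.9 kcal/mol makes -13.5 kcal/mol, against -13.7 kcal/mol at ωB97M-V/def2-TZVP, 0.2 kcal/mol away, inside the margin.

How often such an estimate holds was counted on some computed cases of the class; for further cases it may hold less often.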